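Here is the molecule: `c1cc(-c2nn(C[C@@H](O)CN3CCN(c4c(cccc4)C#N)CC3)c3c2[CH2:1][N:4]([CH2:6]C3)[C:3](=[O:7])[C:5](=O)[O:2]C)cc(c1Cl)C`. Begin at the nitrile end. A benzene ring carries that nitrile and, on the neighbouring carbon, a piperazine. The far nitrogen of the piperazine leads through a methylene, a carbon bearing hydroxyl and another methylene to a pyrazole nitrogen. On the pyrazole you find a benzene ring bearing chlorine and a methyl group, and along its opposite edge a fused saturated ring. In that ring stands N4, between the methylenes C1 and C6. C1 sits directly on the pyrazole, while C6 reaches it through another methylene. Out from N4 goes C3, which holds O7 and is bonded to C5, the carbonyl carbon of a methyl ester with O2 as its ester oxygen.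

What moves here? The step is a rotation about the carbon-nitrogen bond of a tertiary amide. C3 carries O7 and C5 around with it, while the fused ring stays behind on N4. Both energies and geometries stem from OrbMol v2, which is a neural network potential. The drawing leaves you some questions. Which methylene faces O7 at each end? What happens to N4 on the way around? What does the turn cost?

Take the ends first. In the starting form C6 stands on the side of O7, and in the final form C1 does. Now the bond itself. C3-N4 is 1.35 Å in the starting form, 1.43 Å at the top of the barrier and 1.35 Å in the final form. And N4? The sum of the three bond angles at N4 is 360° in the starting form, about 335° at the top of the barrier and 360° in the final form. Where do the ring methylenes go? The torsion angle O7-C3-N4-C6 reads 60° at the top of the barrier, against about 0° in the starting form and about 180° in the final form. The torsion O7-C3-N4-C1 reads -64° at the top of the barrier, against about 180° in the starting form and about 0° in the final form. Put as a picture, at the top of the barrier C6 and C1 straddle the carbonyl plane and lean toward O7. And the ester arm on C3? In the starting form C3-C5 is 1.53 Å, at the top of the barrier 1.52 Å, in the final form 1.53 Å. The departure from flat about C5-C3 goes from about 90° in the starting form to about 85° at the top of the barrier and to about 70° in the final form.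

OrbMol v2 aims to copy ωB97M-V in def2-TZVPD. Now for the energies you asked about. Numbers mean gas-phase electronic energy, counted from the starting minimum. The turn costs a barrier of 17.7 kcal/mol. The path was traced from one initial conformer. And the two ends? The end minus the start is 0.5 kcal/mol, too little to call one the lower. Just one of the two paths over the top was computed.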